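Here is the step as drawn, and I want you to read it atom by atom: `C[C@:2]1([N+](=O)[O-])[CH:8]=[CH:9][CH2:5]1>>C/[C:2]([N+](=O)[O-])=[CH:8]/[CH:9]=[CH2:5]`. What sits on the reacting atoms? Start with C2. It bears a methyl group and a nitro group, and its two remaining bonds go to C5 and to C8, both inside the ring, which leaves C2 with no hydrogen at all. The nitro group has its usual formal charges, plus on nitrogen and minus on one oxygen, and the molecule as a whole is neutral. Now go to the other side of the ring. C5 is a methylene carbon: it bears two hydrogens and is bonded to C2 and to C9. C8 and C9 bear one hydrogen each and are joined by the ring's double bond. C8 stands right next to C2, with the methyl and nitro groups one bond away, and C9 stands next to the methylene carbon.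

Count round the reactant, `C[C@:2]1([N+](=O)[O-])[CH:8]=[CH:9][CH2:5]1`: C2, C8, C9, C5 and back to C2, a ring of four carbons, with the methyl and nitro groups outside it. Now the other side of the arrow, `[CH2:5]=[CH:9]/[CH:8]=[C:2](/C)[N+](=O)[O-]`: the same carbons in an open chain, in the order C2, C8, C9, C5, with two double bonds.

As drawn, from left to right, this step is an electrocyclic ring opening of a cyclobutene.

So what has to change between these two structures? You can read it off bond by bond. C2-C5 breaks, and this is the one bond lost; no new connection appears between atoms that were apart. Look at its two ends: C2 with its methyl and nitro groups, C5 with its two hydrogens. C2-C8 rises to a double bond. C9-C5 rises to a double bond. C8-C9 drops to a single bond. Where does that leave the hydrogens? Exactly where they were, and C5 is now a methylene end of the chain. And the substituents? The methyl group and the nitro group are bonded to C2 in both structures.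

Energies are electronic, at B3LYP-D3(BJ)/def2-SVP in the gas phase, counted from the minimum at the reactant end of the path; how far a bond has come means the share made of its change in Wiberg bond order between the path's two ends. The step has a barrier of 35.4 kcal/mol and a reaction energy of -4.8 kcal/mol. The saddle point has C2-C5 at 2.19 Å (bond order 0.53). The 210 steps of its class, computed alike, have a median of 45% for how far the breaking bond has come at the saddle point, and eight of ten lie between 41% and 49%; here it is 50%: this step lies at the upper edge of that span. Up to a reaction energy of -9.5 kcal/mol, their median, these steps make up the more downhill half, with saddle points at a median of 46%; the other half at 43%: in this class the two halves do not part clearly; this step is of the less downhill half. Beside two other classes computed alike, from the most downhill on, each with its median reaction energy and the median of how far the bonds have come at its saddle points: 149 steps of the kind a 1,3-dipolar cycloaddition of a nitrile imine to an alkyne: -107.9 kcal/mol, 15%; 90 steps of the kind a [3,3]-sigmatropic rearrangement of an allylic imidate to an amide (the Overman type): -19.1 kcal/mol, 45%; this step's own class, 210 steps: -9.5 kcal/mol, 45%.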